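Start at the reactant end, with every bond still as it stands on the left of this scheme: `COC[C-:9]([CH:7]=[CH2:1])[N+:6]#[C:4]C>>COC[C:9]1=[CH:7][CH2:1][C:4](C)=[N:6]1`. Bond orders are Wiberg bond orders in the IAO basis and charges are IAO charges.

As drawn, from left to right, this step is a 1,5-electrocyclisation of a C-vinyl nitrile ylide.

On the left, C9 carries the formal negative charge and N6 the formal positive charge, and a single bond joins the two. C9 also holds a methoxymethyl group and a vinyl group made up of C7 and C1, with C1 as the methylene end. N6 is triple-bonded to C4, and C4 holds a methyl group. So the open chain runs C1, C7, C9, N6, C4, and its two ends are the atoms that have to meet.

On the right stands a five-membered ring of C9, C7, C1, C4 and N6. The one new bond is C4-C1, which closes the ring. C7-C1 drops to a single bond, and C9-C7 rises to a double bond. C4-N6 is drawn triple on the left and double on the right. The formal charges on C9 and N6 are gone on the right. No hydrogen moves: C1 holds two and C7 holds one on both sides of the scheme. The methoxymethyl group stays on C9, and the methyl group stays on C4.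

A chemist planning this ring wants to know what the closure costs. Unless something else is named, an energy here is an electronic energy at B3LYP-D3(BJ)/def2-SVP in the gas phase, and a barrier is counted from the minimum at the reactant end of the path.

Look at C4 and C1, the two ends of the chain: 3% into the stretch of the path in which the bonds change, the electronic energy at B3LYP-D3(BJ)/def2-SVP in the gas phase stands at 8.5 kcal/mol above the minimum at the reactant end of the path; C4-C1 is 2.77 Å long (bond order 0.14).

The path runs in one stage. Where does the transition state lie? The transition state comes at 34% of the stretch of the path in which the bonds change. How high does the path climb to reach it? The calculation arrives at a barrier in electronic energy above the minimum at the reactant end of the path at B3LYP-D3(BJ)/def2-SVP in the gas phase that comes to 12.8 kcal/mol. Beside it stands a barrier in electronic energy above the minimum at the reactant end of the path at ωB97M-V/def2-TZVP//B3LYP-D3(BJ)/def2-SVP in the gas phase that comes to 9.6 kcal/mol. How far has the bond change come at that transition state? Judged by how far the bond change has come at the transition state, 25% (under 40% early, over 60% late), the transition state is early; the per cent of the stretch says where it lies on the way, which is another measure.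

C4-C1 is again the bond to look at. 50% into the stretch of the path in which the bonds change, the electronic energy at B3LYP-D3(BJ)/def2-SVP in the gas phase stands at 10.0 kcal/mol above the minimum at the reactant end of the path; C4-C1 is 2.23 Å long (bond order 0.52). The point at 50% of that stretch is not the path's end: its energy stands 52.1 kcal/mol above the minimum at the product end of the path. For the step as drawn, the calculation has a reaction energy of -42.1 kcal/mol in electronic energy between the minima at the two ends of the path at B3LYP-D3(BJ)/def2-SVP in the gas phase. This step's reaction energy is better taken from ωB97M-V/def2-TZVP, which on the same geometries gives -51.5 kcal/mol.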